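Which bonds have to be made and broken in `CC[C:4](/[CH:7]=[N:5]/c1ccc(C(=O)OC)cc1)=[N+:9]=[N-:1]>>CC[c:4]1[cH:7][n:5](-c2ccc(C(=O)OC)cc2)[n:1][n:9]1`, and how high is the barrier?

One bond has to be made, N5-N1, and as drawn no bond has to be broken. The step drawn here, read from left to right, is a ring closure of an alpha-diazoimine to a 1,2,3-triazole.

Let us read the reactant patiently from one end of the chain. N1 is the terminal nitrogen of the diazo group and bears the formal negative charge. It is double-bonded to N9, the inner nitrogen, which bears the formal positive charge. N9 is in turn double-bonded to C4, and C4 carries an ethyl group. C4 is also singly bonded to C7, a carbon with one hydrogen. C7 is double-bonded to N5, the imine nitrogen, whose other bond goes to a benzene ring with a methyl ester group in the para position.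

Now look at the chain N1, N9, C4, C7, N5. N1 and N5 stand at its two ends, so the new bond N5-N1 closes a ring. In the same step, N5-C7 and C4-N9 drop to single bonds and C7-C4 rises to a double bond.

The ring of the product holds C4, C7, N5, N1 and N9, and it carries no formal charge. C4 now bears the ethyl group as a ring substituent and C7 keeps its hydrogen as a ring carbon. N5 has three bonds, to C7, to N1 and to the benzene ring.

In the steps of this class one molecule passes through the saddle point; either barrier is a height above the minimum at the reactant end of the path; energies, harmonic frequencies and geometries are from B3LYP-D3(BJ)/def2-SVP, the gas ideal, 1 atm, 298.15 K. To reach a free energy of activation the electronic barrier is corrected for zero-point energy, for thermal enthalpy and, through minus the temperature times its change, for entropy. The electronic barrier of this step, 7.0 kcal/mol, becomes 8.2 kcal/mol in free energy: the correction amounts to +1.2 kcal/mol. 39 of this class's steps give a median correction of +0.8 kcal/mol; their middle four fifths span +0.2 kcal/mol to +1.1 kcal/mol; the step told here lies over that range. An estimate for a further step of the class: its electronic barrier and 0.8 kcal/mol on top, give or take 0.6 kcal/mol; at least four counted steps in five bear that out. This step's own sum, 7.8 kcal/mol, misses the computed 8.2 kcal/mol by 0.4 kcal/mol: inside the margin; the margin is the longer of that range's two sides from the median, so a step beyond the end nearer the median can still lie inside it.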